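What do the drawn structures say before any energy is asked for? In `Cl[C:2]1=[CH:7]C[CH:9]=[CH:1]1` a chlorine atom sits on C2, one of the two inner carbons of a diene unit that runs C7, C2, C1, C9 inside a five-membered ring; a methylene group links C7 and C9. In `N#C[CH:5]=[CH2:8]` a cyano group sits on C5, and C8 is a plain methylene end. The product `N#C[C@@H:5]1[C@H:9]2C[C@H:7]([C:2](Cl)=[CH:1]2)[CH2:8]1` shows what has to happen. C7-C8 forms and C9-C5 forms. C2-C1 rises to a double bond, while C7-C2, C1-C9 and C8-C5 each drop to a single bond. The chlorine-bearing C2 thus stands next to C7, the atom that meets the unsubstituted C8, and the cyano-bearing C5 goes to C9. At the saddle point the reacting atoms form a ring of six atoms, and the approach is endo.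

How high is the barrier, and how does the number depend on the level that is asked? A convention has to be fixed before any answer: the level is B3LYP-D3(BJ)/def2-SVP in the gas phase and the energies are given in electronic energy, unless something else is named; a barrier is counted from the separated molecules. The saddle point and the minima on both sides were optimised there, and every other level is a single point on those structures.

What does the geometry's own level give? The climb comes out as an 8.1 kcal/mol barrier in electronic energy above the separated molecules at B3LYP-D3(BJ)/def2-SVP in the gas phase, and the product side lies at a -29.6 kcal/mol reaction energy in electronic energy between the separate, relaxed molecules of the two sides at B3LYP-D3(BJ)/def2-SVP in the gas phase.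

What is the share of the dispersion term in that? Here, at B3LYP-D3(BJ)/def2-SVP, in electronic energy, the D3(BJ) dispersion term lowers the barrier, counted from the separated molecules, by 8.9 kcal/mol. With the term left out, the computed value is a 17.1 kcal/mol barrier in electronic energy above the separated molecules at B3LYP/def2-SVP//B3LYP-D3(BJ)/def2-SVP in the gas phase.

What happens with the other basis set? The calculation finds a 16.9 kcal/mol barrier in electronic energy above the separated molecules at B3LYP/6-31G(d)//B3LYP-D3(BJ)/def2-SVP in the gas phase; set against B3LYP-D3(BJ)/def2-SVP, B3LYP/6-31G(d)//B3LYP-D3(BJ)/def2-SVP raises the barrier, counted from the separated molecules, by 8.8 kcal/mol, both in electronic energy in the gas phase. With the dispersion term back in place, the result is an 8.0 kcal/mol barrier in electronic energy above the separated molecules at B3LYP-D3(BJ)/6-31G(d)//B3LYP-D3(BJ)/def2-SVP in the gas phase; set against B3LYP-D3(BJ)/def2-SVP, B3LYP-D3(BJ)/6-31G(d)//B3LYP-D3(BJ)/def2-SVP moves the barrier, counted from the separated molecules, by 0.2 kcal/mol, which counts as about the same, both in electronic energy in the gas phase.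

One level remains to be asked, and there set against B3LYP-D3(BJ)/def2-SVP, ωB97X-D/def2-TZVP//B3LYP-D3(BJ)/def2-SVP raises the barrier, counted from the separated molecules, by 7.1 kcal/mol, both in electronic energy in the gas phase.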